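The forecaster could see the drawn structures, the bonds that change, the level and the medium, and it could see no number of the calculation. The reaction as drawn is `CC(C)/[CH:2]=[S+:3]/[O-:5].C/[CH:8]=[CH:1]/c1ccoc1>>CC(C)[C@@H:2]1[S:3][O:5][C@@H:8](C)[C@@H:1]1c1ccoc1`. The step drawn here, read from left to right, is a 1,3-dipolar cycloaddition of a sulfine (a thiocarbonyl oxide) to an alkene. Partner A is `CC(C)/[CH:2]=[S+:3]/[O-:5]`, which bears C2, S3 and O5, and partner B is `C/[CH:8]=[CH:1]/c1ccoc1`, which bears C1 and C8.

What can be read off the drawing? In partner A, C2 carries the isopropyl group and is doubly bonded to S3, which carries O5. In partner B, C1 carries the furan ring and is doubly bonded to C8, which carries the methyl group. C2-C1 and O5-C8 form, so a ring of five atoms closes: C2, S3, O5, C8 and C1. C2-S3 drops to a single bond, and C1-C8 drops to a single bond.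

What lengths would the two new bonds have at the transition state? The forecaster reasoned that the oxygen end of the dipole would carry the negative charge and be the more nucleophilic terminus. It thought that C2 would come in less readily because it bears the isopropyl group and must meet the carbon with the furan ring. The forecaster expected O5-C8 to be the shorter contact and C2-C1 the longer one.

Where on the path would the transition state stand? The forecaster reasoned that both new bonds would still be far from their final lengths. It also reasoned that the alkene would already have twisted and pyramidalized. The forecaster concluded that the transition state would be central.

How high would the barrier be? The forecaster reasoned that the free-energy barrier would carry the entropic penalty of a bimolecular step on top of the electronic barrier.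

Now the calculation, and the geometry comes up for answer here. It locates a transition state with a single imaginary frequency of 426i cm-1. The path runs in one stage. This transition state is exo, and its reacting atoms form a ring of five. Endo and exo go by the alkene's methyl group here, and not by its aryl group. The optimised structure has C2-C1 measuring 2.27 Å at the transition state. The forecast of 2.35 Å for C2-C1 is 0.08 Å longer than the calculated value and counts as a hit. Next comes O5-C8 measuring 2.06 Å. The forecast of 2.05 Å for O5-C8 is 0.01 Å shorter than the calculated value and counts as a hit. The closed ring has C2-C1 measuring 1.56 Å at the product end of the path and O5-C8 measuring 1.43 Å.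

The bonds themselves are the next matter, and by bond order is meant the Wiberg bond order in the IAO basis, by charge the IAO charge, at B3LYP-D3(BJ)/def2-SVP. How far have C2-C1 and O5-C8 come at the transition state? The computed structure has a bond order of 0.35 for C2-C1 at the transition state and a bond order of 0.37 for O5-C8. Within the partners stand a bond order of 1.31 for C2-S3, a bond order of 1.42 for C1-C8 and a bond order of 1.10 for S3-O5. C2-C1 has covered 36% of the way to its product bond order, and O5-C8 has covered 38% of the way to its product bond order. On average the two forming bonds stand at 37% of their change in bond order. O5-C8 and C2-C1 are about equally far along at the transition state, with a synchronicity of 0.98 at the transition state. In the imaginary mode, C2-C1 makes up 50% of the stretching of the two forming bonds in the imaginary mode, and O5-C8 makes up 50% of the stretching of the two forming bonds in the imaginary mode. The blind forecast that the transition state would be central does not hold: the saddle point is early.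

Which way does electron density move between the partners? The frontier orbitals open this question. The gap from the HOMO of partner B to the LUMO of partner A at B3LYP-D3(BJ)/def2-SVP, 3.9 eV, is smaller than the gap from the HOMO of partner A to the LUMO of partner B at B3LYP-D3(BJ)/def2-SVP, 6.1 eV. In the computed structure, partner A has taken up 0.10 e of charge at the transition state, and partner B has given up 0.10 e of charge at the transition state. The reactant end of the path has C2 with a charge of -0.36 e at the reactant end of the path and C8 with a charge of -0.10 e. The saddle structure has C2 with a charge of -0.28 e at the transition state and C8 with a charge of 0.00 e.

What remains is the height of the climb. Energies are given in free energy (harmonic, 1 atm) at ωB97M-V/def2-TZVP//B3LYP-D3(BJ)/def2-SVP in the gas phase, unless something else is named, and a barrier is counted from the separated molecules. Bending each partner into its new shape has a price, and the electronic distortion energy of partner B at B3LYP-D3(BJ)/def2-SVP in the gas phase, 10.4 kcal/mol, is smaller than that of partner A, 14.2 kcal/mol. Against this price stands an electronic interaction energy of -18.9 kcal/mol between the two distorted partners at the transition state at B3LYP-D3(BJ)/def2-SVP in the gas phase. The calculation then arrives at a barrier of 5.6 kcal/mol in electronic energy above the separated molecules at B3LYP-D3(BJ)/def2-SVP in the gas phase. For the step from end to end it has a reaction energy in free energy (harmonic, 1 atm) between the separate, relaxed molecules of the two sides at ωB97M-V/def2-TZVP//B3LYP-D3(BJ)/def2-SVP in the gas phase that comes to -15.7 kcal/mol. Now the barrier in free energy. On the geometries optimised at B3LYP-D3(BJ)/def2-SVP, the saddle point's and those of the minima on both sides, the barrier in free energy (harmonic, 1 atm) above the separated molecules in the gas phase comes to 20.8 kcal/mol at B3LYP-D3(BJ)/def2-SVP, 30.4 kcal/mol at B3LYP-D3(BJ)/def2-TZVP, 32.1 kcal/mol at M06-2X/def2-TZVP, 20.5 kcal/mol at PBE0-D3(BJ)/def2-SVP and 31.9 kcal/mol at ωB97M-V/def2-TZVP. The blind forecast of 26.0 kcal/mol for the barrier in free energy (harmonic, 1 atm) above the separated molecules at ωB97M-V/def2-TZVP//B3LYP-D3(BJ)/def2-SVP in the gas phase lies 5.9 kcal/mol under the calculated value.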